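Student: If I know the median barrier of a class of reactions, how well do I then know the barrier of one reaction in it?

How far can a class's median stand in for one of its members? Let us walk through one case and see what comes out.

Start with the drawings. The two reactants are `C[C:5](C)=[NH:2]`, an imine whose carbon C5 carries two methyl groups, and `C[C:9](N)=[O:6]`, an amide with the carbonyl carbon C9 and the oxygen O6. The product is `C[C:9]1(N)[O:6][C:5](C)(C)[NH:2]1`, a ring of four atoms: C9, O6, C5 and N2. To get there, C9-N2 forms and O6-C5 forms. The bond C9-O6 drops to a single bond, and C5-N2 drops to a single bond as well. At the transition state the reacting atoms form a ring of four atoms.

Now, what ties this reaction to its relatives, and how many of them are counted?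

What makes these reactions one class: C9-N2 and O6-C5 form, and C9-O6 and C5-N2 change their bond order; two reactant molecules; the RGD1 data set, computed anew at B3LYP-D3(BJ)/def2-SVP. Nothing else is shared by rule. The numbers of the class are counted over the 34 reactions of this class from the RGD1 data set that we have computed anew, each with a path of our own that joins its two ends.

Before we touch an energy, look at geometry. How long are the two forming bonds at the saddle points of the class? The computed structures show a median C9-N2 length of 1.96 Å at the transition states of the class and a median O6-C5 length of 1.83 Å. From the other members one can make a forecast for our case. For the carbon-nitrogen contact, the class card's estimate of 1.94 Å for C9-N2 at the transition state, made without this reaction, came out 0.04 Å too short. For the oxygen-carbon contact, the class card's estimate of 1.82 Å for O6-C5 at the transition state, made without this reaction, came out 0.02 Å too short. The optimised saddle point of our own reaction has C9-N2 at 1.98 Å and O6-C5 at 1.84 Å at the transition state.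

Which of the two new bonds has come further there? A word on the yardstick is needed: bond orders are Wiberg bond orders in the IAO basis, at B3LYP-D3(BJ)/def2-SVP. By that yardstick, O6-C5 and C9-N2 are about equally far along at the transition state, and this is a central transition state.

Then the energies. The convention comes once: what follows is electronic energy at ωB97M-V/def2-TZVP on geometries from B3LYP-D3(BJ)/def2-SVP in the gas phase wherever nothing else is named, with each barrier counted from the complex of the two partners. The anchor is a median barrier of the class of 41.6 kcal/mol in electronic energy above the complex of the two partners. Toward the upper end of the spread lies a 90th-percentile barrier of the class of 57.0 kcal/mol.

How does the forecast do for our imine and amide? In the comparison, the class card's estimate of 41.2 kcal/mol for the barrier in electronic energy above the complex of the two partners at ωB97M-V/def2-TZVP//B3LYP-D3(BJ)/def2-SVP in the gas phase, made without this reaction, came out 11.7 kcal/mol too low. How good is this kind of forecast across the counted reactions? The test yields a mean absolute error of 10.0 kcal/mol for the card's own estimate of the barrier in electronic energy (the median of the other members), each member left out in turn, and for 18% of the members the left-out estimate lies within two kcal/mol of the calculated barrier.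

Remember that the median is not this reaction's barrier, and that the forecast is not a calculation of this reaction. What does the calculation itself say about the climb? For our case it finds a 52.9 kcal/mol barrier in electronic energy above the complex of the two partners at ωB97M-V/def2-TZVP//B3LYP-D3(BJ)/def2-SVP in the gas phase. And where does the four-membered product end up relative to the start? The path closes with a reaction energy of 17.2 kcal/mol in electronic energy between the minima at the two ends of the path at ωB97M-V/def2-TZVP//B3LYP-D3(BJ)/def2-SVP in the gas phase.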